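`C[O:4][C:2](C)(C)[CH2:6][NH:3]N`

The ring in which the bonds change has four atoms at the saddle point, C2, N3, C6 and O4, and the step that holds it is drawn as `C[O:4][C:2](C)(C)[CH2:6][NH:3]N>>C[O:4][CH2:6][C:2](C)(C)[NH:3]N`. The bonds that change in this step: a carbon-nitrogen bond forms, a carbon-oxygen bond forms, a carbon-nitrogen bond breaks and a carbon-oxygen bond breaks; the members of its class, steps that start from one molecule, drawn from two public data sets and recomputed here, share this pattern. Of a structure only the changing bonds, and which of them have an atom in common, decide on membership; 9 non-hydrogen atoms is the largest member's size.

What is the starting molecule? It is `C[O:4][C:2](C)(C)[CH2:6][NH:3]N`, a single open chain with no ring and no formal charge. O4 is the oxygen of a methoxy group and stands on C2. C2 carries no hydrogen: its other neighbours are two methyl groups and the methylene carbon C6. C6 bears two hydrogens and N3. N3 bears one hydrogen and a terminal amino group.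

Which bonds are lost? C2-O4 breaks at the carbon with the two methyl groups, and C6-N3 breaks at the methylene carbon.

Which bonds take their place? C2-N3 forms and C6-O4 forms.

What is new in the product? The product, `C[O:4][CH2:6][C:2](C)(C)[NH:3]N`, has the nitrogen of the hydrazinyl group on the carbon with the two methyl groups, and the methoxy oxygen on the methylene carbon: C2 now bears N3, and C6 now bears O4.

B3LYP-D3(BJ)/def2-SVP for energies, geometries and harmonic frequencies alike, an ideal gas at 298.15 K and 1 atm; in this class one molecule passes through the saddle point, and barriers count from the minimum at the reactant end of the path. A Gibbs free energy of activation adds to the electronic barrier the changes in zero-point energy, thermal enthalpy and, times minus the temperature, entropy. In free energy the barrier of this step reads 74.4 kcal/mol, in electronic energy 79.5 kcal/mol: they differ by the correction, -5.1 kcal/mol. -1.3 kcal/mol is the entropy term by itself: translation and nearly all rotation of the single molecule carry through to the saddle point unchanged. Among 104 steps of this class the correction runs from -5.5 kcal/mol to -2.4 kcal/mol in four cases of five, with -4.1 kcal/mol as its median; the step told here lies inside that range. The rule to carry over: electronic barrier less 4.1 kcal/mol gives the barrier in free energy, within 1.7 kcal/mol for at least four in five counted steps. The rule's answer for this step is 75.4 kcal/mol, the calculated barrier 74.4 kcal/mol; they part by 1.0 kcal/mol: inside the margin.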